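Two bonds have to break in `COC(OC)[C:4]1=[CH:5][CH2:7][O:6][S@@:9](=O)[CH2:2]1>>COC(OC)[C:4]([CH:5]=[CH2:7])=[CH2:2].O=[S:9]=[O:6]`: C2-S9 and C7-O6. The step drawn here, read from left to right, is a retro-hetero-Diels-Alder loss of sulfur dioxide from a sultine to a diene. On the left stands one molecule, a six-membered ring whose atoms run C2, C4, C5, C7, O6, S9 and back to C2. The ring holds one carbon-carbon double bond, C4-C5. Its sulfur atom, S9, carries an oxygen outside the ring in addition to O6 and C2, and it is drawn as a defined stereocentre. C2 and C7 are methylene carbons, C2 bound to S9 and C7 bound to O6. C5 carries one hydrogen, and C4 carries a dimethoxymethyl group, a carbon with two methoxy groups and one hydrogen. On the right stand two molecules. One is the open-chain diene, with methylene ends at C2 and C7 and the dimethoxymethyl group on the inner carbon C4. The other is sulfur dioxide, made up of S9, O6 and the oxygen from outside the ring. On the product side C2-C4 rises to a double bond, C5-C7 rises to a double bond and O6-S9 rises to a double bond, while C4-C5 drops to a single bond. The two levels differ in how the energy is computed, not in the structures: the geometries are those of B3LYP-D3(BJ)/def2-SVP; the energies are electronic, in the gas phase; reaction energies are differences between the separate, relaxed molecules of the two sides. From B3LYP/def2-SVP to B3LYP-D3(BJ)/def2-SVP this step's reaction energy goes from 14.0 kcal/mol to 20.7 kcal/mol: a shift of +6.7 kcal/mol. In this class, with 326 steps counted, shifts run from +6.0 kcal/mol to +8.9 kcal/mol in eight cases of ten, with a median of +7.7 kcal/mol; this step, one of those counted, lies inside that span. As to a further step of the class, add 7.7 kcal/mol to the value at B3LYP/def2-SVP, and the result estimates that step's reaction energy at B3LYP-D3(BJ)/def2-SVP, with a margin of 1.7 kcal/mol (how far that span reaches from its median); what the margin covers is the shift's spread among the counted steps, not the error of either level. For this step the rule yields 14.0 kcal/mol plus 7.7 kcal/mol, that is 21.7 kcal/mol; at B3LYP-D3(BJ)/def2-SVP the calculation gives 20.7 kcal/mol; the difference, 1.0 kcal/mol, is inside the margin. The def2-SVP basis is too small for the bonds of oxidised sulfur. This step's reaction energy is better taken from ωB97M-V/def2-TZVP, which on the same geometries gives +13.5 kcal/mol.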